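`[RhH:3]<-1(<-[C-]#[O+])(<-[CH2:2]=[CH:4]1[C@H]1Cc2c(C1)c(N(C)c1ccc(OC)cc1)nc(N)n2)(<-[P](C(C)C)(C(C)C)C(C)C)<-[C-]#[O+]`

The groups beside Rh3 come first, and I put the whole step down to see them: `[RhH:3]<-1(<-[C-]#[O+])(<-[CH2:2]=[CH:4]1[C@H]1Cc2c(C1)c(N(C)c1ccc(OC)cc1)nc(N)n2)(<-[P](C(C)C)(C(C)C)C(C)C)<-[C-]#[O+]>>[Rh:3](<-[C-]#[O+])([C@@H:4]([C@H]1Cc2c(c(nc(n2)N)N(C)c2ccc(OC)cc2)C1)[CH3:2])(<-[C-]#[O+])<-[P](C(C)C)(C(C)C)C(C)C` Arrows in the drawing mark ligand atoms that lend electrons to the metal, and neighbouring carbons with arrows are held side-on as one unit. In the starting complex Rh3 carries triisopropylphosphine and two carbon monoxide ligands. Rh3 also holds H3, and it holds the alkene through C2 and C4. I follow that alkene outward. C4 carries a five-membered carbon ring, and this ring is fused to a pyrimidine. The pyrimidine bears an amino group and a nitrogen with a methyl and a methoxyphenyl group. All of that sits far from the metal, and I set it aside. The step is a hydride shift from rhodium to the end carbon of a bound alkene. In the drawing C2-H3 forms while Rh3-H3 and Rh3-C2 break. In the end drawing I see C4 on Rh3, and C2 has become a methyl group carrying the former H3. OrbMol v2 (a neural network potential) yielded the coordinates and energies. Now I ask what the drawing leaves open. Does the alkene already lie in line with the bond from Rh3 to H3? How far does H3 stretch from Rh3 before C2 takes it? Does C2 stay on Rh3 at the saddle? What happens to the bond between C4 and C2? How tall is the climb, and where does the second minimum lie? I take the shape first, point by point. The alkene starts turned across the bond from Rh3 to H3 and must line up on the way. Rh3-H3 runs from 1.56 Å at the start to 1.62 Å in the transition state, and at the saddle point C2-H3 is 1.58 Å, at the end 1.09 Å. Rh3-C2 is 2.26 Å in the transition structure, and Rh3-C4 is 2.15 Å at the saddle point. C4-C2 is 1.39 Å at the start, 1.43 Å at the transition state and 1.53 Å at the end. The angle C4-Rh3-H3 measures 76° at the saddle, and the angle Rh3-H3-C2 measures 90° in the transition structure. Now I turn to the energies. OrbMol v2 approximates ωB97M-V/def2-TZVPD, and a small network taught at that level on like steps corrected the electronic energies. The electronic energies include no zero-point energy, and a hydrogen moves in this step. Energies are gas-phase electronic energy, measured from the starting form. I find a climb of 20.4 kcal/mol to the saddle point. One initial conformer stands behind the barrier. The second minimum sits 2.3 kcal/mol below the first. I also note an activation barrier of 22.7 kcal/mol for the way back. Forms with the ligands rearranged were not computed. The earlier and later steps of the cycle were left out.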